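The first partner, `C/[N:2]=[NH+:1]\[CH-:7]C`, is a chain of three reacting atoms: C7 is drawn as a carbanion and bears a methyl group and one hydrogen, N1 is drawn as a cationic nitrogen with one hydrogen, and N2 is a neutral nitrogen that bears a methyl group. C7 and N2 are the two ends of the chain, and N1 links them. The second partner is ethane, `C[CH3:9]`, in which C9 carries a methyl group and the hydrogen H9. The product `C[NH:2][NH:1][CH:7](C)[CH2:9]C` is a neutral hydrazine in which both nitrogens carry one hydrogen each and C7 has become a saturated carbon with a methyl and an ethyl group.

A comparison of the two sides of `C/[N:2]=[NH+:1]\[CH-:7]C.C[CH3:9]>>C[NH:2][NH:1][CH:7](C)[CH2:9]C` shows what has to happen. C7-C9 forms as a new carbon-carbon bond. N2-H9 forms as a new bond from nitrogen to hydrogen. C9-H9 breaks. N1-N2, drawn double in the first partner, drops to a single bond. Ethane thus gives up H9 to one end of the chain and its ethyl rest to the other end, and the formal charges on N1 and C7 vanish. The reacting atoms C7, N1, N2, H9 and C9 form a ring of five atoms at the transition state.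

The drawings leave several matters open. Does the exchange take place in a single passage over one saddle point? Where on the path does the transition state lie, and how high is it? Which of the two new bonds has come further there?

Two conventions are needed for the numbers: by bond order is meant the Wiberg bond order in the IAO basis, by charge the IAO charge; and the level is B3LYP-D3(BJ)/def2-SVP in the gas phase and the energies are given in electronic energy, unless something else is named; a barrier is counted from the complex of the two partners.

On the number of passages, the path runs in one stage. As to location, the transition state lies at 35% of the stretch of the path in which the bonds change, and judged by how far the bond changes have come, the transition state is central.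

At the saddle point the things to look at are the place of H9 between C9 and N2 and the gap between the two carbons. The calculation finds that 35% into the stretch of the path in which the bonds change, the electronic energy at B3LYP-D3(BJ)/def2-SVP in the gas phase stands at 44.6 kcal/mol above the complex of the two partners; C7-C9 is 2.51 Å long (bond order 0.33), N2-H9 is 1.26 Å long (0.50), C9-H9 is 1.46 Å long (0.43). For the two new bonds, at the transition state, N2-H9 is further along than C7-C9. The height of this point is the barrier of the step, a 44.6 kcal/mol barrier in electronic energy above the complex of the two partners at B3LYP-D3(BJ)/def2-SVP in the gas phase. A single-point energy on the same geometry yields a 45.2 kcal/mol barrier in electronic energy above the complex of the two partners at ωB97M-V/def2-TZVP//B3LYP-D3(BJ)/def2-SVP in the gas phase.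

How does each bond pass its midpoint? In the computed bond orders, N2-H9 is half changed at 33% of the stretch of the path in which the bonds change, and C9-H9 is half changed at 33% of that stretch. For the carbon-carbon bond, C7-C9 is half changed at 42% of that stretch.

What remains to be seen is the product end of the stretch. There the questions are where H9 stands with respect to its old and its new partner, how close C9 has come to C7, and what energy is still left above the starting complex. Near the end of the path, 94% into the stretch of the path in which the bonds change, the electronic energy at B3LYP-D3(BJ)/def2-SVP in the gas phase stands at 8.9 kcal/mol above the complex of the two partners; C7-C9 is 1.99 Å long (bond order 0.85), N2-H9 is 1.02 Å long (0.89), C9-H9 is 2.08 Å long (0.02).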